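Which bonds have to be made and broken in `c1c([c:9]c(c(=O)[nH]1)N(C(CN)=O)C[CH:2]=[CH2:4])-c1ccncc1>>NCC(N1c2[c:9]([C@H:2]([CH2:4])C1)c(c[nH]c2=O)-c1ccncc1)=O`? C2-C9 forms, and nothing drawn breaks. C4-C2, a double bond in the reactant, falls to a single bond.

The step is an attack of an aryl radical on an allyl group that closes a five-membered ring.

Which groups stand around the reacting atoms? C9 is a carbon of the ring that holds the carbonyl group, and it carries the unpaired electron in the reactant. One neighbour of C9 bears the pyridine ring; the other bears the amide nitrogen. That same nitrogen holds a methylene group, and this methylene group is bonded to C2. The nitrogen also carries an acyl group with a terminal amino group. In the product, C4 is a methylene end that carries the unpaired electron.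

What do the two bonds look like at the transition state? The computed structure has C2-C9 of length 2.29 Å in the transition structure, beside C4-C2 measuring 1.35 Å in the transition structure.

What do the neighbouring pictures offer for comparison? The reactant shows C4-C2 measuring 1.33 Å at the reactant end, and the new ring has C2-C9 at 1.53 Å at the end of the path, beside a C4-C2 length of 1.48 Å at the product end.

How large is the barrier? For the energies, values are gas-phase electronic energy, measured from the minimum on the reactant side. The neural network potential OrbMol v2 provided both geometries and energies. The calculation finds a 2.0 kcal/mol barrier for this ring closure. The barrier is that of a single initial conformer.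

Where does the step come out? Its balance is a -30.8 kcal/mol reaction energy, between the minima at either end. The potential aims to copy ωB97M-V/def2-TZVPD.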